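`C[C:2](=[S:8])[O:6][c:3]1ccc(F)cc1`

Take nothing on trust, and begin with what the drawing allows. C2 carries a methyl group, a double bond to S8 and a single bond to O6. O6 links C2 to C3, a carbon of a six-membered benzene ring. That ring bears a fluorine atom on the carbon opposite C3. S8 is bonded to C2 alone. The reaction as drawn is `C[C:2](=[S:8])[O:6][c:3]1ccc(F)cc1>>C[C:2]([S:8][c:3]1ccc(F)cc1)=[O:6]`. As drawn, from left to right, this step is a 1,3 shift of an aryl group from oxygen to sulfur in O-aryl thiono compounds.

Compare the two sides atom by atom. On the right, C2 keeps its methyl group, O6 is now the doubly bonded atom, and S8 links C2 to C3. The ring and its fluorine atom are drawn alike on both sides. Nothing on the left joins S8 to the ring, and nothing on the right joins O6 to it. C3-S8 forms and C3-O6 breaks. O6-C2 rises to a double bond, and C2-S8 drops to a single bond. C2 stays bonded to both O6 and S8 on both sides, and only the kind of bond differs. So C3 exchanges O6 for S8 as its neighbour outside the ring.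

That much rests on the connections alone; energies have to come from the calculation. Unless something else is named, barriers are counted from the minimum at the reactant end of the path and given in electronic energy, in the gas phase, at B3LYP-D3(BJ)/def2-SVP. The bond orders are of Wiberg's kind, in the IAO basis and the charges are IAO charges. The path runs in one stage.

Where on the path does the transition state lie? The transition state comes at 49% of the stretch of the path in which the bonds change. And what do C3-S8 and C3-O6 look like at that spot? The point at 49% of the stretch of the path in which the bonds change has an electronic energy at B3LYP-D3(BJ)/def2-SVP in the gas phase of 42.8 kcal/mol above the minimum at the reactant end of the path, with 2.30 Å for C3-S8 (bond order 0.53), 1.88 Å for C3-O6 (0.43). How high does that saddle point stand at each of the two levels of the calculation? The calculation finds a barrier of 42.8 kcal/mol above the minimum at the reactant end of the path, in electronic energy at B3LYP-D3(BJ)/def2-SVP in the gas phase, and beside it a barrier of 45.1 kcal/mol above the minimum at the reactant end of the path, in electronic energy at ωB97M-V/def2-TZVP//B3LYP-D3(BJ)/def2-SVP in the gas phase. Is the transition state early or late, then, once the bonds are asked? Early or late is judged here by the bond orders: on average the two forming and breaking bonds have come 54% of their way at the transition state (early under 40%, late over 60%), which makes it central; the place on the way, in per cent of the stretch, is a second measure.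

Does C3-O6 still count as a bond further on, and how much of C3-S8 is there? The point at 97% of the stretch of the path in which the bonds change has an electronic energy at B3LYP-D3(BJ)/def2-SVP in the gas phase of 15.2 kcal/mol above the minimum at the reactant end of the path, with 1.99 Å for C3-S8 (bond order 0.94), 2.27 Å for C3-O6 (0.04). The path goes on beyond the point at 97% of that stretch: the energy there is still 26.7 kcal/mol above the minimum at the product end of the path. For the whole step there is a reaction energy of -11.5 kcal/mol between the minima at the two ends of the path, in electronic energy at B3LYP-D3(BJ)/def2-SVP in the gas phase.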